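Read off the structures as drawn, the reaction `CC(=O)[N-:3]/[N+:5](C)=[N:1]/C.CO[CH:6]=[CH2:2]>>CO[C@H:6]1[N:1](C)[N:5](C)[N:3](C(C)=O)[CH2:2]1` carries an acetyl group on N3, a methyl group on N5, a methyl group on N1 and a methoxy group on C6, while C2 is a methylene end with two hydrogens and no substituent. The step drawn here, read from left to right, is a 1,3-dipolar cycloaddition of an azimine to an alkene.

The azimine `C/[N:1]=[N+:5](\C)[N-:3]C(C)=O` is an open chain of three nitrogen atoms, running N3, N5, N1. As drawn, N3 bears the formal negative charge, N5 bears the formal positive charge, and N1 is joined to N5 by a double bond. Each nitrogen of the chain carries one carbon substituent. The acetyl group is attached to N3 through its carbonyl carbon, so the neighbour of N3 on that side is a carbon double-bonded to oxygen. In the alkene `[CH2:2]=[CH:6]OC`, C6 and C2 are joined by a double bond. C6 bears one hydrogen and the methoxy group, and the oxygen of that group is bonded directly to C6.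

Two bonds form in this step. N1-C6 joins the methyl-bearing end of the chain to the alkene carbon that carries the methoxy group. N3-C2 joins the acetyl-bearing end of the chain to the methylene end. N1-N5 drops to a single bond, and C6-C2 drops to a single bond. No bond breaks in the drawing. The formal charges on N3 and N5 are gone in the product `CO[C@@H:6]1[CH2:2][N:3](C(C)=O)[N:5](C)[N:1]1C`, where all three nitrogen atoms are neutral and each has three neighbours. That product holds a five-membered ring of three nitrogen atoms and two carbon atoms. Going round it, one meets C6, N1, N5, N3 and C2, and then C6 again. The acetyl group stays on N3, the methyl groups stay on N5 and N1, and the methoxy group stays on C6, which is drawn as a stereocentre with one configuration. The end structures fix which bonds change and which groups stand where; what lies between them they do not show. The transition state of this step has the exo shape.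

At B3LYP-D3(BJ)/def2-SVP in the gas phase: electronic energies, counted from the complex of the two partners; a bond's progress is the share made of its change in Wiberg bond order between the path's two ends. 17.5 kcal/mol is the barrier, -27.5 kcal/mol the reaction energy. The saddle point in numbers: N1-C6 2.08 Å (bond order 0.39) and N3-C2 2.13 Å (bond order 0.36). On the mean the two forming bonds have come 38% of their way at the saddle point; the 45 steps of its class computed alike show a median of 39%, eight of ten between 35% and 41%: this step lies inside that span. Up to a reaction energy of -26.9 kcal/mol, their median, these steps make up the more downhill half, with saddle points at a median of 38%; the other half at 40%: in this class the bonds have come less far at the saddle points of the more downhill steps; this step is of the more downhill half. Three classes, computed alike and ordered by their median reaction energies, each with that median and, behind it, the median of how far the bonds have come at its saddle points: a 1,3-dipolar cycloaddition of an azomethine ylide to an alkyne, 123 steps: -67.2 kcal/mol, 21%; this step's class, 45 steps: -26.9 kcal/mol, 39%; a retro-hetero-Diels-Alder loss of carbon dioxide from a 3,6-dihydro-2-pyranone to a diene, 409 steps: -0.4 kcal/mol, 53%.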